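Here is the reaction, and you start with the groups on its reacting atoms: `CO[C:6]1=[N:2][C@H:4](C[Si](C)(C)C)[CH2:9]1>>CO[C:6](/[N:2]=[CH:4]\C[Si](C)(C)C)=[CH2:9]`. The step drawn here, read from left to right, is a four-electron ring opening of a 1-azetine. What sits at C6? You find a methoxy group there, joined through its oxygen, and C6 carries no hydrogen. C6 also holds the double bond to N2, and N2 carries no substituent: its two bonds in the ring are all it has. What about C4? It bears one hydrogen and a methylene group, and that methylene group holds a trimethylsilyl group, so the silicon stands one carbon away from C4. C4 is also the stereocentre of the reactant. C9 is the plain ring methylene, with two hydrogens, and it links C4 to C6. Count the ring as you go round it: C6, N2, C4, C9, four atoms, with one double bond among them. Now, which bonds change? C9-C4 breaks, and with it the ring is gone. C9-C6 rises to a double bond, which leaves C9 as a methylene end beside C6, and C6 still bears the methoxy group. N2-C4 rises to a double bond, and C4, bearing its hydrogen and the chain with the silicon, is now no stereocentre. C6-N2 drops to a single bond, so N2 links the two double bonds in an open chain. Does any hydrogen change its place? None does: each one stays on its carbon. On geometries from B3LYP-D3(BJ)/def2-SVP throughout: electronic energies in the gas phase, with barriers from the reactant at its lowest located minimum. This step's barrier is 39.5 kcal/mol at B3LYP-D3(BJ)/def2-SVP and 43.8 kcal/mol at ωB97M-V/def2-TZVP: it moves by +4.3 kcal/mol. For that change the class's median is +3.7 kcal/mol over 328 steps computed alike; eight of ten lie between +2.7 kcal/mol and +5.3 kcal/mol; this step lies inside that span. In eight of ten or more of these steps the class's median, added to the barrier at B3LYP-D3(BJ)/def2-SVP, gave the barrier at ωB97M-V/def2-TZVP to within 1.6 kcal/mol: on a next step of the class computed alike allow for that much. Held against this step: the sum, 43.2 kcal/mol, lies 0.6 kcal/mol from the barrier at ωB97M-V/def2-TZVP, 43.8 kcal/mol: inside the allowance.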